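The question is what happens at the reacting atoms in the step `C[Si](C)(C)[N:9]=[N+:2]=[N-:5].O=C[CH:6]=[CH2:3]>>C[Si](C)(C)[N:9]1[N:2]=[N:5][CH2:3][C@@H:6]1C=O`, and what separates its two sides.

In `C[Si](C)(C)[N:9]=[N+:2]=[N-:5]`, a silyl azide, the trimethylsilyl group sits on N9, one end of the chain of three nitrogens N9, N2 and N5; N2 carries the formal positive charge and the terminal N5 the formal negative charge. In `[CH2:3]=[CH:6]C=O`, an unsaturated aldehyde, the aldehyde group sits on C6, and C3 is the unsubstituted methylene end of the double bond C6-C3.

As drawn, from left to right, this step is a 1,3-dipolar cycloaddition of an azide to an alkene.

The two molecules become the single molecule `C[Si](C)(C)[N:9]1[N:2]=[N:5][CH2:3][C@@H:6]1C=O`, which holds a ring of five atoms: N9, N2, N5, C3 and C6. Two bonds are new on the product side. N9-C6 forms between the nitrogen that bears silicon and the carbon that bears the aldehyde group. N5-C3 forms between the terminal nitrogen and the methylene end. The double bond C6-C3 drops to a single bond, and N9-N2 drops to a single bond as well. No pair of atoms bonded on the reactant side stands unbonded on the product side. The product carries no formal charge. C6 is a stereocentre in the product, drawn with one configuration.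

Energies, geometries and harmonic frequencies alike come from B3LYP-D3(BJ)/def2-SVP, gas phase; throughout this class two molecules become one; both reaction energies are differences between the separate, relaxed molecules of the two sides, product side less reactant side; each species counts as an ideal gas at 1 atm, 298.15 K. This step has an electronic reaction energy of -18.7 kcal/mol; in free energy it stands at -1.6 kcal/mol: a correction of +17.1 kcal/mol. The entropy term alone comes to +14.6 kcal/mol: the product is one molecule where two moved and turned freely, and that motion is now vibration; the rest of the correction, +2.5 kcal/mol, is zero-point energy and thermal enthalpy. Leaving the class aside and counting all 22,021 computed steps in which two molecules become one, none larger than 28 non-hydrogen atoms, the median correction is +18.1 kcal/mol, four in five from +16.1 kcal/mol to +19.7 kcal/mol; for a similar step of a class not counted here: add 18.1 kcal/mol to its electronic reaction energy; margin 2.0 kcal/mol. The margin is too narrow for some kinds of joining, though, whose correction is only about 15 kcal/mol. In this class by itself 636 steps are counted: a median correction of +17.5 kcal/mol, with four in five from +16.6 kcal/mol to +18.5 kcal/mol; this step lies inside that range. The finer rule puts the reaction energy in free energy of a further step of the class at its electronic reaction energy plus 17.5 kcal/mol, margin 1.0 kcal/mol, that range's farthest reach from its median; the margins told here describe the correction's spread, not the reaction energy's accuracy. Worked on this step, the rule by the count of molecules gives -0.6 kcal/mol; computed: -1.6 kcal/mol; 1.0 kcal/mol apart, inside the count's margin of 2.0 kcal/mol. By the class's median, -18.7 kcal/mol plus 17.5 kcal/mol, the estimate for this step is -1.2 kcal/mol: a gap of 0.4 kcal/mol to the computed -1.6 kcal/mol, inside the class's margin of 1.0 kcal/mol; here the class's rule comes nearer.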